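`C[C:9]#[C:5]C.Fc1c(F)c(F)c([S:3][OH:6])c(F)c1F`

If the pentafluorophenyl group on S3 gives way to a 1,3-dioxolan-2-yl group, what becomes of the barrier for its reaction with an alkyne?

Start with the reaction as drawn, `C[C:9]#[C:5]C.Fc1c(F)c(F)c([S:3][OH:6])c(F)c1F>>C/[CH:9]=[C:5](\C)[S@:3](c1c(F)c(F)c(F)c(F)c1F)=[O:6]`. The alkyne `C[C:9]#[C:5]C` meets `[OH:6][S:3]c1c(F)c(F)c(F)c(F)c1F`. In the same step C9-H6 forms, C5-S3 forms and O6-H6 breaks, and O6 stays on S3. The second member keeps the alkyne and swaps the other partner for `OSC1OCCO1`.

The pentafluorophenyl group is a six-membered ring with five fluorines. The 1,3-dioxolan-2-yl group is a five-membered ring with two oxygens, and the carbon between those oxygens carries the sulfur. Either way the group sits right on S3, an atom that gains a bond. H6 starts out on O6, the other neighbour of S3.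

That leaves plain questions. How high is the barrier in each member? Does the new bond at S3 have a different length at the saddle point? Does the hydrogen in transit sit elsewhere between O6 and C9? And where does each reaction end up?

For the energies, energies are given in electronic energy at ωB97M-V/def2-TZVP//B3LYP-D3(BJ)/def2-SVP in the gas phase and a barrier is counted from the separated molecules, unless something else is named. In the calculation, going from the pentafluorophenyl member to the 1,3-dioxolan-2-yl member lowers the barrier in electronic energy above the separated molecules at ωB97M-V/def2-TZVP//B3LYP-D3(BJ)/def2-SVP in the gas phase by 1.2 kcal/mol, from 19.2 kcal/mol to 18.0 kcal/mol.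

Now the two saddle points, bond by bond. The group sits on S3, and C5-S3 is the forming bond at that atom. The optimised structures set it side by side: C5-S3 at the transition state of the pentafluorophenyl member, 2.45 Å, is longer than that bond at the transition state of the 1,3-dioxolan-2-yl member, 2.40 Å. Then the hydrogen, starting with the bond it is leaving. O6-H6 at the transition state of the 1,3-dioxolan-2-yl member, 1.20 Å, is shorter than that bond at the transition state of the pentafluorophenyl member, 1.24 Å. At the receiving end, on C9, C9-H6 at the transition state of the 1,3-dioxolan-2-yl member, 1.40 Å, is longer than that bond at the transition state of the pentafluorophenyl member, 1.36 Å.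

The bond orders are of Wiberg's kind, in the IAO basis, at B3LYP-D3(BJ)/def2-SVP. With that measure in hand, how far has each bond come? Across the pair, the two members are about the same in the share of its change in bond order that C9-H6 has made, the share of its change in bond order that C5-S3 has made and the share of its change in bond order that O6-H6 has made, all at the transition state. Inside each member, the two bonds at H6 can be held against each other: O6-H6 and C9-H6 are about equally far along at the transition state of the pentafluorophenyl member, and at the transition state of the 1,3-dioxolan-2-yl member, O6-H6 and C9-H6 are about equally far along. As for the place of the saddle point on the path, the transition state is central in both members.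

Where the step ends is the remaining question: the reaction energy in electronic energy between the separate, relaxed molecules of the two sides at ωB97M-V/def2-TZVP//B3LYP-D3(BJ)/def2-SVP in the gas phase for the pentafluorophenyl member, -23.7 kcal/mol, is higher than that for the 1,3-dioxolan-2-yl member, -26.2 kcal/mol.

A second reading of the barriers closes the comparison: the barrier in electronic energy above the separated molecules at B3LYP-D3(BJ)/def2-SVP in the gas phase for the 1,3-dioxolan-2-yl member, 11.6 kcal/mol, is lower than that for the pentafluorophenyl member, 12.9 kcal/mol.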